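`Cc1c([C:2](C)=[O:3])nnc2ccnn12.[RuH2:6]<-1<-2(<-[C-]#[O+])<-[P](c3ccccc3)(c3ccccc3)CC[NH:4]1CC[P]2(c1ccccc1)c1ccccc1`

The organic partner is a ketone: C2 carries O3 and a methyl group, and it is bonded to a fused ring system full of nitrogen, on the ring carbon next to the one with the ring methyl. Here is the whole step: `Cc1c([C:2](C)=[O:3])nnc2ccnn12.[RuH2:6]<-1<-2(<-[C-]#[O+])<-[P](c3ccccc3)(c3ccccc3)CC[NH:4]1CC[P]2(c1ccccc1)c1ccccc1>>Cc1c([C@@H:2](C)[O-:3])nnc2ccnn12.[RuH+:6]<-1<-2(<-[NH:4](CC[P]2(c2ccccc2)c2ccccc2)CC[P]1(c1ccccc1)c1ccccc1)<-[C-]#[O+]`

The step is the shift of a hydride from a pincer complex of ruthenium to a carbonyl group, as far as the ion pair. At the start the two drawn molecules make up a single complex. A neural network potential named OrbMol v2 supplied both energies and geometries. At the start Ru6 carries carbon monoxide and an amine pincer with two diphenylphosphino arms, and the metal holds H6 and another hydride as well. N4 is the amine nitrogen of that pincer, and it carries H4. An arrow in the drawing is a bond whose two electrons come from the ligand. As drawn, C2-H6 forms while Ru6-H6 breaks.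

The forecaster had the drawing, the kind of step, the method and a note on the starting form, but no number. The forecaster reasoned that H6 sat opposite the other hydride and that each of these strong donors weakened the bond across from it, leaving Ru6-H6 unusually hydridic and easily released. It judged that carbon monoxide withdrew some density, while the phosphine arms donated enough to keep the centre electron-rich. It also reasoned that the electron-poor fused ring lowered the empty orbital of the carbonyl and could stabilise the developing alkoxide at O3. It expected a modest penalty from the ring methyl, which twisted the acetyl group and crowded the approach, and from the bulky phenyl groups. The forecaster judged that a hydrogen bond from H4 to O3 would persist throughout, and that this tight contact, with the vacant site on the cation, would offset much of the cost of separating charge in isolation. From the strong donor and activated acceptor, it expected a low barrier and an early saddle point, with the forming bond still long and the breaking one only a little stretched.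

OrbMol v2 imitates ωB97M-V/def2-TZVPD, and a small network trained at this level on like steps corrected its electronic energies. No bond lengths are given for the start and the end, as too few were checked. The measure is gas-phase electronic energy, from the first minimum. The calculation shows a barrier that comes to 7.0 kcal/mol. One conformer and arrangement of the partners was followed, and a lower one may exist. End minus start comes to 0.5 kcal/mol, and the two count as level. Zero-point energy is left out of the electronic energies, and a hydrogen moves in this step. For the barrier the guess, 7.0 kcal/mol, equals what was computed.

Now the geometry. C2-H6 comes to 1.64 Å at the saddle, and Ru6-H6 is 1.77 Å in the transition state. The guess for C2-H6 in the transition structure, 1.75 Å, came out 0.11 Å too long. On Ru6-H6 at the saddle the forecaster named 1.79 Å, which is 0.02 Å too long. O3···H4 is 1.83 Å in the transition state, and N4-H4 reads 1.03 Å at the transition state. The angle N4-H4-O3 is 153° at the saddle, and at the transition state the angle Ru6-H6-C2 comes to 146°. O3-C2 is 1.25 Å at the saddle, and at the saddle point Ru6-N4 stands at 2.18 Å. H4 stays on N4, and at the end it holds O3 in an ion pair, and its own move was not followed. The drawing leaves it out, but at the end H6 is still held by Ru6 as well.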